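`[cH:9]1[cH:5][cH:7][n:2][n:1][cH:3]1.C/[CH:11]=[CH:10]/C=O>>C[C@H:11]1[C@@H:7]2[CH:5]=[CH:9][C@@H:3]([N:1]=[N:2]2)[C@@H:10]1C=O`

`[cH:9]1[cH:5][cH:7][n:2][n:1][cH:3]1.CS/[CH:10]=[CH:11]/C>>CS[C@@H:10]1[C@@H:3]2[CH:9]=[CH:5][C@@H:7]([N:2]=[N:1]2)[C@H:11]1C`

Taken from left to right as drawn, each of the two reactions is a Diels-Alder reaction of an azine with an alkene or allene.

One group separates the two structures: the formyl member carries a formyl group on C10, and the methylthio member carries a methylthio group on C10. On the left-hand side of each reaction stand two molecules: pyridazine, with its adjacent ring nitrogens N1 and N2, and an open-chain alkene with the double bond C11-C10. On the right-hand side stands one molecule, a bridged ring system. Two bonds form in both members, C7-C11 and C3-C10. Neither reaction loses a connection between two atoms; what is gone is double-bond character. C11-C10 drops to a single bond, and so do the ring bonds C7-N2, N1-C3, C5-C7 and C9-C3. N2-N1 rises to a double bond, and C9-C5 rises to a double bond. On the right-hand side, N1 and N2 span C3 and C7 as a bridge. The changed group sits directly on an atom whose bonds change, on both sides. On the left-hand side C10 is an alkene carbon bonded to C11. On the right-hand side C10 is a ring carbon bonded to C11 and C3, and it carries the formyl or methylthio group there.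

Which member has the lower, that is the more negative, reaction energy is said only for differences above 1.0 kcal/mol; the four numbers rest on the structures optimised at B3LYP-D3(BJ)/def2-SVP, on which the harmonic frequencies are computed at the same level; either member's reaction energy is a difference between the separate, relaxed molecules of the two sides: right-hand side less left-hand side; neither the level nor the medium changes: each number is a reaction energy at B3LYP-D3(BJ)/def2-SVP in the gas phase; the conditions behind a free energy are an ideal gas at 1 atm for each molecule, and 298.15 K; both reactions join two molecules into one; the entropy lost with the free motion of two molecules enters only the free energy, with a plus sign.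

The formyl member's reaction energy in electronic energy amounts to -3.6 kcal/mol, the methylthio member's to -6.0 kcal/mol, so that the methylthio member lies 2.4 kcal/mol lower.

In free energy, 13.4 kcal/mol is computed as the reaction energy of the formyl member, 10.9 kcal/mol as that of the methylthio member; the methylthio member's reaction energy is the lower of the two, by 2.5 kcal/mol.

The difference, the methylthio member's reaction energy less the formyl member's, is what a formal exchange would cost or give: the methylthio member's reaction forwards together with the formyl member's backwards.

Between electronic energy and free energy the shifts in reaction energy are +17.0 kcal/mol for the formyl member, +16.9 kcal/mol for the methylthio member; the difference between the two changes by 0.1 kcal/mol, from -2.4 kcal/mol to -2.5 kcal/mol.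

In this class, where 319 pairs of 277 reactions are counted, a pair's difference changes by a median of 0.6 kcal/mol, against 18.9 kcal/mol for a reaction energy alone, both as sizes; in eight pairs out of ten the change is 1.1 kcal/mol or less; 233 pairs can be ranked in electronic energy, and in free energy the ranking is unchanged in 213, reversed in none and lost, as too close, in 20; this pair is one of the pairs counted for the class.

For one more pair from the class, the difference in electronic energy serves as the estimate in free energy, to within 1.1 kcal/mol eight times out of ten; the lower member stays the lower in 213 of 233 pairs that can be ranked; one reaction energy alone shifts by 18.9 kcal/mol in the median, at least double the 0.6 kcal/mol of a difference; whether the harmonic treatment is right in itself, these counts do not say.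

The rule, applied to this pair, misses by 0.1 kcal/mol, within the 1.1 kcal/mol allowed; the ranking is the same both times: the methylthio member lies lower in electronic energy and in free energy.

How often such an estimate holds was counted on some computed cases of the class; for further cases it may hold less often.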